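The bonds to be made and broken carry their atom labels in the reaction as drawn: `[O:6]=[CH2:4].C=[C:5]1O[C:7]1(C)[NH:2]N>>C=[C:5](O/[C:7](C)=[N:2]/N)[CH2:4][OH:6]`. The steps classed with this one are steps that start from two molecules, taken from a public data set and computed anew; they share one pattern of bonds with it: a carbon-carbon bond forms, a hydrogen-oxygen bond forms, a carbon-carbon bond breaks, a hydrogen-nitrogen bond breaks, a carbon-nitrogen single bond becomes a double bond and a carbon-oxygen double bond becomes a single bond. The class takes in which changing bonds share an atom and leaves out all else in a structure; in size the members go up to 10 non-hydrogen atoms. Two bonds have to be made, C4-C5 and O6-H2, and two have to be broken, C7-C5 and N2-H2. On top of those, C7-N2 rises to a double bond and C4-O6 drops to a single bond. One partner is formaldehyde, with C4 double-bonded to O6. The other molecule holds a three-membered ring of C5, an oxygen atom and C7. C5 bears an exocyclic methylene group. C7 bears a methyl group and N2, and N2 bears H2 and an amino group. H2 passes from N2 to O6 in the same step that joins C4 to C5. At the saddle point the reacting atoms C4, C5, C7, N2, H2 and O6 form a ring of six atoms. The product is an open chain in which the former ring oxygen links C5 and C7. C5 now carries C4 as a hydroxymethyl arm, and N2 bears the amino group alone. Geometries from B3LYP-D3(BJ)/def2-SVP; on them electronic energies in the gas phase, barriers from the separated molecules. From B3LYP-D3(BJ)/def2-SVP to ωB97M-V/def2-TZVP this step's barrier goes from 26.3 kcal/mol to 33.6 kcal/mol: by +7.3 kcal/mol. The class's own record, 98 steps computed alike: a median move of +10.1 kcal/mol, eight of ten from +8.2 kcal/mol to +12.1 kcal/mol: this step lies under the lower end of that span. The barrier at ωB97M-V/def2-TZVP of a next step computed alike is estimated by its barrier at B3LYP-D3(BJ)/def2-SVP with the class's median added, give or take 2.0 kcal/mol: it held in eight of ten or more of these steps. Taken as it is, this step's barrier at B3LYP-D3(BJ)/def2-SVP misses the one at ωB97M-V/def2-TZVP by 7.3 kcal/mol; the sum with the median, 36.4 kcal/mol, is 2.8 kcal/mol off, outside the allowance. The 98 steps counted include this step.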